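As drawn in `C=CC[N+:2](=[CH2:5])[O-:7].CC(=O)O[CH:9]=[CH2:1]>>C=CC[N:2]1[CH2:5][C@@H:9](OC(C)=O)[CH2:1][O:7]1`, an allyl group sits on the nitrogen N2 of the first molecule on the left, and that nitrogen carries a formal positive charge. N2 is joined by a double bond to C5, a methylene end, and by a single bond to O7, which carries a formal negative charge. In the second molecule on the left, C9 bears an acetoxy group, attached through its ester oxygen, and one hydrogen; C1, at the other end of the carbon-carbon double bond, is a methylene end.

As drawn, from left to right, this step is a 1,3-dipolar cycloaddition of a nitrone to an alkene.

The right side holds one molecule, `C=CC[N:2]1[CH2:5][C@@H:9](OC(C)=O)[CH2:1][O:7]1`, with no formal charge on any atom. Its five-membered ring runs from N2 through C5, C9, C1 and O7 back to N2. Two bonds are new: C5-C9 forms between the methylene carbon of the nitrone and the acetoxy-bearing carbon of the alkene, and O7-C1 forms between the nitrone oxygen and the methylene end of the alkene. C5-N2 drops to a single bond, and C9-C1 drops to a single bond. In the ring, C9 has C5 and C1 as neighbours, and it is drawn with one defined configuration.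

The energies are electronic, in the gas phase; both levels are run on one set of geometries, from B3LYP-D3(BJ)/def2-SVP; each reaction energy is taken between the separate, relaxed molecules of the two sides. This step's reaction energy is -31.7 kcal/mol at B3LYP-D3(BJ)/def2-SVP and -25.3 kcal/mol at B3LYP-D3(BJ)/def2-TZVP; the shift is +6.4 kcal/mol. Within the class, over 482 counted steps, the shift has a median of +7.3 kcal/mol, eight of ten from +6.2 kcal/mol to +8.4 kcal/mol; this step, one of those counted, lies inside that span. With a further step of this class in hand, the class's rule gives its reaction energy at B3LYP-D3(BJ)/def2-TZVP as the one at B3LYP-D3(BJ)/def2-SVP plus 7.3 kcal/mol; the margin is 1.1 kcal/mol (how far the span above reaches from its median); it is the shift's spread that the margin measures: how near either level comes to the true value is another matter. On this step: -31.7 kcal/mol plus 7.3 kcal/mol gives -24.4 kcal/mol; the value computed at B3LYP-D3(BJ)/def2-TZVP is -25.3 kcal/mol; 0.9 kcal/mol apart, inside the margin. With the geometries unchanged, a better level, ωB97M-V/def2-TZVP, gives this step a reaction energy of -36.1 kcal/mol.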